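`C[C:3](=[O:4])[SiH2:7]C1CCCC1`

The carbonyl carbon C3 of `C[C:3](=[O:4])[SiH2:7]C1CCCC1` carries a methyl group, a double bond to O4 and the silicon atom Si7, and Si7 bears two hydrogens and a cyclopentyl ring. On the other side of the arrow stands `C[C:3][O:4][SiH2:7]C1CCCC1`.

As drawn, from left to right, this step is a 1,2-shift of silicon from carbon to oxygen in an acylsilane.

Each side holds one molecule, and the two are isomers. Reading across the arrow, Si7-O4 is the new bond and Si7-C3 is lost. The C3-O4 double bond drops to a single bond. O4 carries one bond partner on the left, the carbonyl carbon, and on the right it links C3 to Si7 as an oxygen bridge, which makes the product a silyl ether of a kind. C3 is drawn on the right as a neutral carbene carbon bearing the methyl group and the silyloxy oxygen. Neither side of the drawing has a charge on any atom.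

For both reaction energies the reactant side's energy is taken off the product side's: a difference between the reactant and the product, each at its lowest located minimum; in this class one molecule becomes another; the level is B3LYP-D3(BJ)/def2-SVP in the gas phase, for geometries and harmonic frequencies too. This step's reaction energy is 33.4 kcal/mol in electronic energy and 32.7 kcal/mol with zero-point energy: a correction of -0.7 kcal/mol. Zero-point energy is what vibrations hold even at absolute zero; no molecule is gained or lost here, so the correction reflects stiffer or softer vibrations, not more or fewer of them. Leaving the class aside and counting all 14,077 computed steps in which one molecule becomes another, none larger than 26 non-hydrogen atoms, the correction has a median of 0.0 kcal/mol, and four in five lie between -0.9 kcal/mol and +1.8 kcal/mol; where no class is known, nothing is added to the electronic reaction energy; keep a margin of 1.8 kcal/mol. In this one class 105 steps are counted: median correction -0.7 kcal/mol, four fifths of them between -0.9 kcal/mol and -0.3 kcal/mol; the step told here stands inside that range. The finer rule puts the reaction energy with zero-point energy of a further step of the class at its electronic reaction energy less 0.7 kcal/mol, margin 0.4 kcal/mol, as far as that range reaches from the median; a margin here is on the correction alone, not on the reaction energy's own accuracy. Worked on this step, the rule by the count of molecules keeps 33.4 kcal/mol; computed: 32.7 kcal/mol; 0.7 kcal/mol apart, inside the count's margin of 1.8 kcal/mol. The class's rule on this step: 33.4 kcal/mol less 0.7 kcal/mol gives 32.7 kcal/mol, which is the computed value to the tenth; here the class's rule comes nearer.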